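Have a look at this step, everyone: `C(N(c1[c:3]c(c(cc1)Oc1ccc(Cl)cc1)C(c1c(C)ccc(C)c1)=O)C[CH:4]=[CH2:7])(c1c(c(Br)cc(c1)Br)O)=O>>C(c1c(c(Br)cc(Br)c1)O)(=O)N1C[CH:4][CH2:7][c:3]2c1ccc(c2C(c1c(ccc(C)c1)C)=O)Oc1ccc(cc1)Cl`. What sits around C3? It is a carbon of a benzene ring, and it carries the unpaired electron. On one side stands the ring carbon bearing the ketone group, whose other partner is a ring with two methyl groups. On the other side stands the ring carbon bearing the amide nitrogen. That nitrogen also holds the allyl group and a benzoyl group with two bromines and a hydroxyl group. And the alkene? C4 is its inner carbon, joined to the methylene on nitrogen, while C7 is the terminal methylene, with no substituent.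

Which bonds change? As drawn, the step is a closure of a six-membered ring by an aryl radical on an allyl group. C7-C3 forms as a new bond, and C7-C4 turns into a single bond. In the product the unpaired electron sits on C4, which lies between C7 and the methylene on nitrogen.

So what does the transition state look like? How far apart are C7 and C3 there, and how much has the double bond stretched? The calculation gives C7-C3 of length 2.35 Å in the transition state, next to C7-C4 measuring 1.34 Å in the transition state. For comparison, the alkene has C7-C4 at 1.32 Å in the path's first minimum, and the single bond has C7-C4 of length 1.49 Å at the product end. The new bond comes to C7-C3 measuring 1.51 Å at the path's end.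

Now for the energies: values are gas-phase free energy (Grimme's treatment of low modes, 1 atm and 298 K), measured from the path's first minimum. Energies and geometries were produced by OrbMol v2, which is a neural network potential. How high is the climb? The step has to clear a 2.7 kcal/mol barrier. And where does it finish? For the whole step you get a reaction energy that comes to -38.5 kcal/mol from the first minimum to the last. The barrier comes from one starting conformer. The potential imitates ωB97M-V/def2-TZVPD.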